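A: Take `COC(C)C`, with labels `C[CH:9]([O:5][CH3:1])[CH3:3]`. O5 carries a methyl group, C1, on one side and an isopropyl group on the other. C9 is the central carbon of that isopropyl group, and it bears two methyl groups, one of which is C3. H1 sits on C1.

B: And the products?

A: Methane, `[CH4:3]`, and `[CH2-:1][O+:5]=[CH:9]C`, drawn with a positive formal charge on O5 and a negative one on C1. Reading the two sides against each other: C9-C3 breaks, C1-H1 breaks, C3-H1 forms. In the drawing, O5-C9 rises to a double bond.

B: So the atoms involved are C3, C9, O5, C1 and H1. What would one say from the drawings alone?

A: A forecaster who saw only the structures thought that nothing in the reactant is activated for this. It reasoned that the bond to be cut is an ordinary single bond between saturated carbons, and that the hydrogen comes from a plain methyl group next to oxygen. The forecaster judged the charge-separated product to be very unstable, so it expected a very high barrier and a late transition state.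

B: And the sequence?

A: The forecaster expected C9-C3 to lengthen before C3-H1 changes, since C3 should be able to take H1 only once it has pulled away. The path should therefore show two stages, it thought: a stretch of carbon-carbon cleavage, then the hydrogen transfer.

B: Then let us walk the path. Conventions, please, ahead of any number.

A: Throughout, the level is B3LYP-D3(BJ)/def2-SVP in the gas phase and the energies are given in electronic energy, unless something else is named; a barrier is counted from the minimum at the reactant end of the path. Also, by bond order is meant the Wiberg bond order in the IAO basis.

B: Start near the reactant end. Where do C3 and H1 stand relative to their old and new partners?

A: In the calculation, 5% into the stretch of the path in which the bonds change, the electronic energy at B3LYP-D3(BJ)/def2-SVP in the gas phase stands at 43.0 kcal/mol above the minimum at the reactant end of the path; C3-H1 is 2.13 Å long (bond order 0.02), C1-H1 is 1.09 Å long (0.93), C9-C3 is 2.05 Å long (0.87).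

B: Next I want the top of the profile. Where is it?

A: On the computed path, the transition state lies at 58% of the stretch of the path in which the bonds change.

B: What does the molecule look like there? Look at H1 between C1 and C3, and at the distance from C9 to C3.

A: At that point, 58% into the stretch of the path in which the bonds change, the electronic energy at B3LYP-D3(BJ)/def2-SVP in the gas phase stands at 86.9 kcal/mol above the minimum at the reactant end of the path; C3-H1 is 1.36 Å long (bond order 0.52), C1-H1 is 1.44 Å long (0.44), C9-C3 is 2.42 Å long (0.34).

B: That energy is the barrier, then.

A: Yes, the climb comes out as an 86.9 kcal/mol barrier in electronic energy above the minimum at the reactant end of the path at B3LYP-D3(BJ)/def2-SVP in the gas phase. A single-point energy on the same geometries yields a 94.8 kcal/mol barrier in electronic energy above the minimum at the reactant end of the path at ωB97M-V/def2-TZVP//B3LYP-D3(BJ)/def2-SVP in the gas phase.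

B: How does the height compare with what was said beforehand?

A: The blind forecast of 90.0 kcal/mol for the barrier in electronic energy above the minimum at the reactant end of the path at B3LYP-D3(BJ)/def2-SVP in the gas phase lies 3.1 kcal/mol over the calculated value.

B: What about the location of the saddle?

A: On the position, the blind forecast that the transition state would be late does not hold: judged by how far the bond changes have come, the transition state is central.

B: Where along the stretch does each of the three bonds reach its midpoint?

A: For the carbon-carbon bond, C9-C3 is half changed at 51% of the stretch of the path in which the bonds change. For the two bonds to hydrogen, C3-H1 is half changed at 57% of that stretch, and C1-H1 is half changed at 57% of that stretch.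

B: Does that fix a sequence?

A: Concerning the sequence, the blind forecast that C9-C3 would change before C3-H1 along the path has the numbers leaning its way: they put C9-C3 ahead, though not by enough on every measure for a firm call.

B: And the number of stages?

A: As to the shape of the path, the forecast that the path would run in two stages does not hold: the path has a single stage.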